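Notes for later, so I can redo this one from the structures. The forecaster could see the structures, the bonds that change, the level and the medium; it could see no number from the calculation. The step as drawn is `CCOC(=O)C[S:1]C.C/C=C/[CH2:6][Br:5]>>C/C=C/[CH2:6][S@+:1](C)CC(=O)OCC.[Br-:5]`. The step drawn here, read from left to right, is a bimolecular alkylation of a sulfide by an alkyl halide to a sulfonium salt. Partner A is `CCOC(=O)C[S:1]C`, which bears S1, and partner B is `C/C=C/[CH2:6][Br:5]`, which bears Br5 and C6.

Reading the drawing: S1 carries a methyl group and a methylene that leads to the ethyl ester. C6 is a methylene bonded to Br5 and to one carbon of the double bond, and the other alkene carbon carries a methyl group. S1-C6 forms and C6-Br5 breaks. S1 ends with three carbons on it and a formal positive charge, and Br5 ends as bromide with a formal negative charge.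

The forecaster pictured S1 attacking C6 from the back side as Br5 departed. It expected the double bond to stabilise the partial positive charge at C6, and it expected that to bring the barrier clearly under that of a simple alkyl bromide. It reasoned that the same double bond would let C6-Br5 stretch further before S1-C6 had to be well formed. The ester arm should dampen the donor power of S1 slightly, but the forecaster judged sulfur a soft nucleophile well matched to a soft carbon. The forecaster reasoned that the polar medium should stabilise the developing ion pair. The forecaster expected that stabilisation to keep the barrier from the neutral complex in check. At the transition state C6-Br5 was expected to be clearly stretched and S1-C6 still long. The forecaster judged the transition state central, with the leaving group expected to be a fair way gone and the new bond expected to be partly made.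

Now the calculation. The saddle point has a single imaginary frequency of 178i cm-1 and an angle S1-C6-Br5 of 157° at the transition state.

Take the bond that breaks. It starts from a C6-Br5 distance of 2.03 Å at the reactant end of the path. The saddle point shows a C6-Br5 distance of 2.76 Å at the transition state, and the forecast of 2.42 Å for C6-Br5 came out 0.34 Å too short. Next the bond that forms. The optimised structure has an S1-C6 distance of 2.66 Å, and the forecast of 2.50 Å for S1-C6 came out 0.16 Å too short. At the other end of the path this bond stands at an S1-C6 distance of 1.86 Å at the product end of the path.

Energy comes next. Barriers are counted from the complex of the two partners; unless something else is named they are given in electronic energy, in a conductor-like polarizable continuum model of acetonitrile, at ωB97M-V/def2-TZVP//B3LYP-D3(BJ)/ma-def2-SVP (with p functions on hydrogen); the geometries were optimised in that medium too. For the climb to the saddle point the calculation gives a barrier in electronic energy above the complex of the two partners at ωB97M-V/def2-TZVP//B3LYP-D3(BJ)/ma-def2-SVP (with p functions on hydrogen) in a conductor-like polarizable continuum model of acetonitrile that comes to 16.8 kcal/mol. The blind forecast of 15.0 kcal/mol for the barrier in electronic energy above the complex of the two partners at ωB97M-V/def2-TZVP//B3LYP-D3(BJ)/ma-def2-SVP (with p functions on hydrogen) in a conductor-like polarizable continuum model of acetonitrile came out 1.8 kcal/mol too low, which counts as a hit. The step as a whole comes with a reaction energy in electronic energy between the minima at the two ends of the path at ωB97M-V/def2-TZVP//B3LYP-D3(BJ)/ma-def2-SVP (with p functions on hydrogen) in a conductor-like polarizable continuum model of acetonitrile that comes to -7.2 kcal/mol.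

Now the two partners at the saddle point. The electronic distortion energy of partner A at B3LYP-D3(BJ)/ma-def2-SVP (with p functions on hydrogen) in a conductor-like polarizable continuum model of acetonitrile, 0.2 kcal/mol, is smaller than that of partner B, 13.9 kcal/mol. Against that distortion stands an electronic interaction energy of -9.6 kcal/mol between the two distorted partners at the transition state at B3LYP-D3(BJ)/ma-def2-SVP (with p functions on hydrogen) in a conductor-like polarizable continuum model of acetonitrile. Which orbital pair stands closer? The gap from the HOMO of partner B to the LUMO of partner A at B3LYP-D3(BJ)/ma-def2-SVP (with p functions on hydrogen), 6.3 eV, is larger than the gap from the HOMO of partner A to the LUMO of partner B at B3LYP-D3(BJ)/ma-def2-SVP (with p functions on hydrogen), 5.3 eV.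

Charges are IAO charges and bond orders are Wiberg bond orders in the IAO basis, at B3LYP-D3(BJ)/ma-def2-SVP (with p functions on hydrogen). How much charge has moved at the saddle point? Partner A has given up 0.25 e of charge at the transition state, and partner B has taken up 0.25 e of charge at the transition state. How far have the bonds come? The saddle point has S1-C6 with a bond order of 0.27 at the transition state and C6-Br5 with a bond order of 0.28. S1-C6 has covered 29% of the way to its product bond order, and C6-Br5 has covered 70% of the way to its product bond order. At the transition state, C6-Br5 is further along than S1-C6. On average the two forming and breaking bonds stand at 49% of their change in bond order at the transition state, with a synchronicity of 0.59 at the transition state. The blind forecast that the transition state would be central holds: this is a central transition state.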